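Here is the step as drawn: `C[C@@H]1[C@@H]([OH:2])[C@@H]2OC(=O)[C@]13CC[C@@H]1C[C@H](O)C[C@H](C)C4=C1[C@@H]3[C@@H]2C4=O.Cn1cc[n+:6]([C:9](C)=O)c1.CC(C)C(=O)[O-:1]>>C[C@@H]1[C@@H]([O:2][C:9](C)=O)[C@@H]2OC(=O)[C@]13CC[C@@H]1C[C@H](O)C[C@H](C)C4=C1[C@@H]3[C@@H]2C4=O.CC(C)C(=O)[OH:1].Cn1cc[n:6]c1`. The forecaster reasoned that the ring nitrogen N6 carried positive charge and could not donate much into the carbonyl group, which would leave the acetyl carbon C9 highly electrophilic. It reasoned that C9-N6 would be weak and that the neutral methylimidazole would be an excellent leaving group. In the gas phase the reactants were expected to sit as a tight ion pair, held by charge attraction. The forecaster thought that part of this attraction would have to be given up as charge was neutralised. The forecaster argued that the change as a whole would be very favourable because two ions would become neutral molecules and an ester would replace a weak amide-like bond. The forecaster judged that the methyl group and the lactone ring beside the hydroxyl group would add some penalty. Reorganising the ion pair should cost energy as well. The forecaster judged that these costs would fix the height of the barrier. For the geometry, the forecaster reasoned that such a good leaving group would let C9-N6 stretch moderately at the transition state. It expected O2-C9 to be longer than a normal single bond and fairly well advanced.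

The step is an acyl transfer from an acyl imidazolium ion to an alcohol, with a carboxylate taking the proton. Both geometries and energies rest on OrbMol v2, which is a neural network potential. The potential stands in for ωB97M-V with def2-TZVPD. Electronic energies were corrected by a small network taught on related steps at the potential's target DFT level. Energies are gas-phase electronic energy, measured from the path's first minimum; in that minimum the molecules lie together as one complex.

For this step the calculation shows a 10.5 kcal/mol barrier. The blind forecast of 11.0 kcal/mol for the barrier lies 0.5 kcal/mol over the calculated value. The other energy to note is a reaction energy that comes to -17.5 kcal/mol, between the minima at either end, with the products together as one complex. A single conformer and arrangement of the partners was followed, and a lower one is not ruled out.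

Now the bonds. GFN2-xTB yielded the bond orders, of Wiberg's kind. O2-C9 is the new bond between the hydroxyl oxygen and the acetyl carbon. In the ester product the pair shows an O2-C9 separation of 1.38 Å at the product end. The saddle point has O2-C9 measuring 1.90 Å. The guess of 1.78 Å for O2-C9 is 0.12 Å shorter than the calculated value. Beside that length stands a bond order of 0.38 for O2-C9.

H2 moves from O2 to O1 in the same step. In the reactant the hydroxyl group has O2-H2 of length 1.00 Å at the reactant end, and in the product the acid has H2-O1 of length 0.98 Å at the product end of the path. At the saddle point the proton shows O2-H2 at 1.28 Å at the transition state and H2-O1 measuring 1.16 Å at the transition state. The matching figures there are a bond order of 0.33 for O2-H2 and a bond order of 0.49 for H2-O1.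

C9-N6 breaks, and the acetyl group leaves the ring. The saddle point has a bond order of 0.79 for C9-N6. In the reactant the pair shows C9-N6 measuring 1.46 Å at the reactant end, and the transition state has a C9-N6 distance of 1.53 Å at the saddle. The guess of 1.72 Å for C9-N6 is 0.19 Å longer than the calculated value. The electronic energies hold no zero-point energy, while a hydrogen moves in this step. The path ends with the imidazole off the carbon, and a shallow adduct in between cannot be ruled out at the reference level.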